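Note to self, so I can rebuild this one from the drawing alone. Start at the reactant end of the path, before any bond has started to change. The step as drawn, labels on: `COC(=O)C[C@@H:9](C)[c:5]1[n:1][o:6][c:3](=O)[o:2]1>>COC(=O)C[C@@H:9](C)[N:1]=[C:5]=[O:2].O=[C:3]=[O:6]`. The step drawn here, read from left to right, is a loss of carbon dioxide from a dioxazolone to an isocyanate (the Lossen type).

Reactant part. It carries one five-membered ring, with two carbons, one nitrogen and two oxygens in it. Walk round that ring from the side chain: C5 is joined to N1, N1 to O6, O6 to C3, C3 to O2, and O2 back to C5. C3 also holds a carbonyl oxygen outside the ring. That oxygen has no label, and it stays on C3 throughout. C5 holds the one substituent of the ring, which is C9. N1, O6 and O2 have nothing on them beyond their ring neighbours.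

C9 is a stereocentre. It holds a hydrogen, a methyl group, a methylene and C5. The methylene carries the ester group, so the carbonyl carbon of that ester stands two bonds away from C9. The ester group is drawn unchanged on both sides.

Product part. The isocyanate `COC(=O)C[C@@H:9](C)[N:1]=[C:5]=[O:2]` has the whole side chain, with C9 now on N1, and the chain runs C9, N1, C5, O2. The other product, `O=[C:3]=[O:6]`, is carbon dioxide, built from C3, O6 and the carbonyl oxygen on C3.

Bond bookkeeping: one bond forms and three break. C9-N1 forms, and this is the new bond of the step. C9-C5 breaks, so C9 trades C5 for N1 as its neighbour. N1-O6 breaks. C3-O2 breaks. Those last two cuts open the ring at two places and split it into two pieces: N1, C5 and O2 go to the isocyanate, and O6 and C3 go to the carbon dioxide. C5-O2 rises to a double bond. O6-C3 rises to a double bond. C5 and N1 stay joined on both sides. The hydrogen, the methyl group and the methylene stay on C9, and C9 is drawn with the same handedness mark on both sides.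

Counted from the minimum at the reactant end of the path, the energies are electronic, at B3LYP-D3(BJ)/def2-SVP in the gas phase; how far a bond has come is measured by the share made of its change in Wiberg bond order from end to end of the path. This step's barrier is 37.5 kcal/mol and its reaction energy -48.4 kcal/mol. The saddle point in numbers: C9-N1 2.22 Å (bond order 0.14), C9-C5 1.58 Å (bond order 0.80), N1-O6 1.93 Å (bond order 0.35) and C3-O2 2.17 Å (bond order 0.18). The 206 steps of its class, computed alike, have a median of 45% for how far the four forming and breaking bonds have come at the saddle point, and eight of ten lie between 44% and 46%; here it is 45% on the mean: this step lies at that median. Of these steps the half with a reaction energy of -46.1 kcal/mol or under has its saddle points at a median of 45%, the other half at 45%: within a point of each other: in this class the two halves do not part; this step is of the more downhill half. Its class beside two others computed alike, in the order of their median reaction energies; each gives that median and the median of how far the bonds have come at the saddle points: this step's class, 206 steps: -46.1 kcal/mol, 45%; a Diels-Alder reaction of a 2-pyrone with an alkene, 32 steps: -13.6 kcal/mol, 40%; a Nazarov cyclisation, 48 steps: -4.2 kcal/mol, 43%. Within one point of the median of this step's class: there lie eight of ten or more of its steps, and so much a next step of the class has to allow for. At the more reliable ωB97M-V/def2-TZVP the median reaction energy for the Diels-Alder reaction of a 2-pyrone with an alkene would be about -21 kcal/mol in place of -13.6 kcal/mol.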